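Which bonds have to be made and broken in the step `C=C/[CH:1]=[N+:3](\C)[CH2-:5].N#CC[CH:8]=[CH2:4]>>C=C[C@@H:1]1[N:3](C)[CH2:5][CH2:4][C@@H:8]1CC#N`, and what stands at the reacting atoms? The step drawn here, read from left to right, is a 1,3-dipolar cycloaddition of an azomethine ylide to an alkene. Two bonds form: C1-C8 and C5-C4. No two atoms part company in the drawing. C1-N3 drops to a single bond, and C8-C4 drops to a single bond. On the left stand two molecules. The ylide is a chain of three atoms, C1, N3 and C5, with a double bond at C1-N3 and a single bond at N3-C5; the drawing places a positive charge on N3 and a negative charge on C5. C1 carries one hydrogen and a vinyl group, N3 carries a methyl group, and C5 carries two hydrogens. The alkene is a nitrile with four carbons: C4 is its methylene end, and C8 carries one hydrogen and a cyanomethyl group. On the right stands one neutral molecule, built on a saturated five-membered ring of N3, C1, C8, C4 and C5. In that ring, C4 and C5 are neighbouring methylene groups, and C1 and C8 are drawn as stereocentres, with the vinyl group on C1 and the cyanomethyl group on C8. The energies are electronic, in the gas phase; the two levels differ in how the energy is computed, not in the structures: the geometries are those of B3LYP-D3(BJ)/def2-SVP; a reaction energy is the difference between the separate, relaxed molecules of the two sides. The reaction energy of this step is -54.2 kcal/mol at B3LYP/def2-SVP, -62.1 kcal/mol at B3LYP-D3(BJ)/def2-SVP; that is a shift of -7.9 kcal/mol. Among the 449 steps counted for this class, the same change of level shifts the reaction energy by -8.0 kcal/mol in the median, by -9.3 kcal/mol to -6.5 kcal/mol in eight of ten; among those counted, this step lies inside that span. For a further step of this class, take 8.0 kcal/mol off its reaction energy at B3LYP/def2-SVP to estimate the one at B3LYP-D3(BJ)/def2-SVP, usually to within 1.5 kcal/mol, that span's farthest reach from its median; that margin is on the change of level alone. Applied to this step, the rule turns -54.2 kcal/mol into -62.2 kcal/mol (less 8.0 kcal/mol), where B3LYP-D3(BJ)/def2-SVP gives -62.1 kcal/mol; the difference, 0.1 kcal/mol, is inside the margin.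

How often such an estimate holds was counted on some computed cases of the class; for further cases it may hold less often.

This step's reaction energy is better taken from ωB97M-V/def2-TZVP, which on the same geometries gives -70.7 kcal/mol.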